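Start with the bonds, and read them off `C[S@@+:1]([CH-:5]c1ccco1)[CH:6]1CCC[CH2:3]1>>C[S:1][CH2:5]c1ccco1.C1C[CH:6]=[CH:3]C1`. H3-C5 forms, H3-C3 breaks and C6-S1 breaks. C3-C6 rises to a double bond. What else does the drawing tell you? S1 carries the formal positive charge, a methyl group and the five-membered ring at C6. C5 carries the formal negative charge and the furan ring. H3 is bonded to C3, the ring atom next to C6. So H3 has to pass from C3 to C5, and S1 has to part from C6. On the right you find the sulfide `CSCc1ccco1` and the alkene `C1=CCCC1`.

The step drawn here, read from left to right, is an alpha',beta elimination of a free sulfonium ylide over five centres, the ylide carbon taking the beta hydrogen, giving an alkene and a sulfide.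

What do you want to know about this step? How high is its saddle point above the reactant? Is that height one number, or does it depend on the kind of energy you quote? And where does the step end?

Let us fix the ground: what follows is electronic energy at ωB97M-V/def2-TZVP on geometries from B3LYP-D3(BJ)/def2-SVP in the gas phase, with each barrier counted from the reactant at its lowest located minimum, wherever nothing else is named. The calculation places the saddle point at a barrier of 23.6 kcal/mol above the reactant at its lowest located minimum, in electronic energy at ωB97M-V/def2-TZVP//B3LYP-D3(BJ)/def2-SVP in the gas phase.

Now walk through the kinds of energy, one at a time. What happens with zero-point energy in the count? You get a barrier of 20.9 kcal/mol above the reactant at its lowest located minimum, in electronic energy with zero-point energy at ωB97M-V/def2-TZVP//B3LYP-D3(BJ)/def2-SVP in the gas phase. Move on to enthalpy, and the computed figure is a barrier of 20.6 kcal/mol above the reactant at its lowest located minimum, in enthalpy at ωB97M-V/def2-TZVP//B3LYP-D3(BJ)/def2-SVP in the gas phase. Free energy comes next, with harmonic vibrations: you now have a barrier of 21.1 kcal/mol above the reactant at its lowest located minimum, in free energy (harmonic, 1 atm) at ωB97M-V/def2-TZVP//B3LYP-D3(BJ)/def2-SVP in the gas phase.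

And the soft vibrations? The treatment of low modes after Grimme places the entropy of each vibration between that of a harmonic oscillator and that of a free rotor, closer to the rotor the softer the vibration, while zero-point energy and enthalpy stay harmonic. With that treatment the calculation arrives at a barrier of 20.9 kcal/mol above the reactant at its lowest located minimum, in free energy (low modes after Grimme, 1 atm) at ωB97M-V/def2-TZVP//B3LYP-D3(BJ)/def2-SVP in the gas phase.

One setting remains, the standard state. Harmonic free energy at the new standard state comes to a barrier of 21.1 kcal/mol above the reactant at its lowest located minimum, in free energy (harmonic, 1 M) at ωB97M-V/def2-TZVP//B3LYP-D3(BJ)/def2-SVP in the gas phase. For the low-mode treatment the same switch leaves you with a barrier of 20.9 kcal/mol above the reactant at its lowest located minimum, in free energy (low modes after Grimme, 1 M) at ωB97M-V/def2-TZVP//B3LYP-D3(BJ)/def2-SVP in the gas phase.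

So where does the step lead? The step has a reaction energy that comes to -25.3 kcal/mol between the minima at the two ends of the path, in electronic energy at B3LYP-D3(BJ)/def2-SVP in the gas phase. The calculation gives a reaction energy that comes to -23.6 kcal/mol between the minima at the two ends of the path, in electronic energy at ωB97M-V/def2-TZVP//B3LYP-D3(BJ)/def2-SVP in the gas phase.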